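`FC(F)(F)/[CH:4]=[CH:9]/[CH:2]=[CH2:3].Fc1cc(F)cc(C[CH:1]=[O:5])c1`

The case discussed here is one reaction with four partners, and the discussion can start from the structures alone. The diene `[CH2:3]=[CH:2]/[CH:9]=[CH:4]/C(F)(F)F` is the same in every member. One of its ends, C4, bears the trifluoromethyl group and one hydrogen; the other end, C3, is a methylene end with no substituent. Between them stand C9 and C2, each with one hydrogen. The second reactant is in each case an aldehyde, whose carbonyl carbon C1 bears one hydrogen and is double-bonded to O5. Beside C1 stands a methylene carbon, and that carbon carries the group that varies. The four aldehydes are `O=CCc1cc(F)cc(F)c1`, `O=CCc1c(F)c(F)c(F)c(F)c1F`, `O=CCF` and `O=CCc1cccc(F)c1`, belonging in that order to the 3,5-difluorophenyl, pentafluorophenyl, fluoro and 3-fluorophenyl members.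

For the 3,5-difluorophenyl member the whole change is drawn as `FC(F)(F)/[CH:4]=[CH:9]/[CH:2]=[CH2:3].Fc1cc(F)cc(C[CH:1]=[O:5])c1>>Fc1cc(F)cc(C[C@@H:1]2[C@@H:4](C(F)(F)F)[CH:9]=[CH:2][CH2:3][O:5]2)c1`. The same labels serve for all four members. Two bonds form in each: C4-C1 and C3-O5. As drawn, C4-C9 and C2-C3 each drop to a single bond, C9-C2 rises to a double bond, and C1-O5 drops to a single bond. The product ring holds six atoms: C1, C4, C9, C2, C3 and O5. The trifluoromethyl group stays on C4 and the side chain stays on C1, and these two carbons are neighbours in the ring.

The members differ at one place only, and they divide into two groups as drawn. In the 3-fluorophenyl, 3,5-difluorophenyl and pentafluorophenyl members the methylene carbon bears an aryl ring, with one, two and five ring fluorines respectively. In the fluoro member that carbon bears a single fluorine directly, two bonds away from C1. In the aryl members the ring stands between the fluorines and the methylene carbon. No member differs at the diene.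

The forecaster reasoned that the barrier would depend on how well the aldehyde accepted electron density at C1 and on how far the side group could lean onto the diene. It argued that electron-withdrawing groups on the aldehyde would lower its empty orbital and polarise C1 further, and that this would help C4 attack. The forecaster thought that the pentafluorophenyl ring would withdraw most strongly through the methylene carbon, and that it would offer the largest, most polarisable face to sit over the diene. It expected that this member would have the lowest barrier. Next should come the 3,5-difluorophenyl member and then the 3-fluorophenyl member, since the forecaster reasoned that each arm would withdraw less and give less contact. The forecaster judged that the fluorine of the fluoro member would activate the carbonyl; it reasoned that this member would still have the highest barrier of the four, with no aryl ring to pack against the diene.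

How high the barriers stand is the question that comes next. What follows is electronic energy at ωB97M-V/def2-TZVP on geometries from B3LYP-D3(BJ)/def2-SVP in the gas phase, with each barrier counted from the separated molecules, wherever nothing else is named. Each member's transition state is the exo one; the endo paths are not compared here. The blind forecast that the barriers would rise in the order the pentafluorophenyl member, the 3,5-difluorophenyl member, the 3-fluorophenyl member and the fluoro member does not hold: in rising order of the barrier in electronic energy above the separated molecules at ωB97M-V/def2-TZVP//B3LYP-D3(BJ)/def2-SVP in the gas phase: the 3,5-difluorophenyl member, 23.8 kcal/mol, and the 3-fluorophenyl member, 24.1 kcal/mol, and the fluoro member, 24.5 kcal/mol, about the same; the pentafluorophenyl member, 26.6 kcal/mol. The spread comes to a range of 2.8 kcal/mol between the lowest and the highest value of the barrier in electronic energy above the separated molecules at ωB97M-V/def2-TZVP//B3LYP-D3(BJ)/def2-SVP in the gas phase in the series.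

Which other quantity changes from member to member? The reaction energy is the obvious one to ask about. In rising order of the reaction energy in electronic energy between the separate, relaxed molecules of the two sides at ωB97M-V/def2-TZVP//B3LYP-D3(BJ)/def2-SVP in the gas phase: the 3,5-difluorophenyl member, -29.9 kcal/mol, and the fluoro member, -29.8 kcal/mol, and the 3-fluorophenyl member, -29.3 kcal/mol, about the same; the pentafluorophenyl member, -27.7 kcal/mol.

Now a distance at the saddle point, that of the bond C3-O5 which closes the ring. In rising order of the length of C3-O5 at the transition state: the pentafluorophenyl member, 1.91 Å; the 3-fluorophenyl member, 1.97 Å, and the 3,5-difluorophenyl member, 1.98 Å, and the fluoro member, 1.99 Å, about the same.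

A word on convention is needed for what comes next: the charges are IAO charges and the bond orders are of Wiberg's kind, in the IAO basis, at B3LYP-D3(BJ)/def2-SVP. How far have the two new bonds come in each member? In the calculation, the two forming bonds have made 43% of their change in bond order on average at the transition state of the pentafluorophenyl member, and the two forming bonds have made 41% of their change in bond order on average at the transition state of the 3,5-difluorophenyl member. The two forming bonds have made 41% of their change in bond order on average at the transition state of the 3-fluorophenyl member, while the two forming bonds have made 40% of their change in bond order on average at the transition state of the fluoro member. Placed on the path, the transition state of the pentafluorophenyl member is central, and the transition state of the 3,5-difluorophenyl member is central. The transition state of the 3-fluorophenyl member is central, and the transition state of the fluoro member is early.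

How evenly do the two new bonds change? The optimised structures give a synchronicity of 0.95 at the transition state of the pentafluorophenyl member and a synchronicity of 0.96 at the transition state of the 3,5-difluorophenyl member. Beside these stand a synchronicity of 0.96 at the transition state of the 3-fluorophenyl member and a synchronicity of 0.98 at the transition state of the fluoro member. Taking the bonds one at a time, at the transition state of the pentafluorophenyl member, C3-O5 and C4-C1 are about equally far along. At the transition state of the fluoro member, C4-C1 and C3-O5 are about equally far along.

The oxygen O5 is the atom to compare across the members. The calculation assigns -0.43 e on O5 at the transition state of the 3,5-difluorophenyl member and -0.42 e on O5 at the transition state of the 3-fluorophenyl member. For the other two members it assigns -0.40 e on O5 at the transition state of the fluoro member and -0.39 e on O5 at the transition state of the pentafluorophenyl member.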